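Start with what surrounds the reacting atoms in `FC(F)(F)c1ccc(-c2cc[n:7][c:4]([N:5]=[N+:2]=[N-:8])c2)cc1`. You have a pyridine ring, and on its carbon C4 hangs an azide group: a chain of three nitrogens, N5, N2 and N8, joined to the ring through N5. Right next to C4 stands the ring nitrogen N7, which bears neither a hydrogen nor a substituent. On the other side of C4, the neighbouring ring carbon carries a hydrogen. Where is the aryl group? It sits on the ring carbon opposite N7, a phenyl ring with a trifluoromethyl group at its far end, and it is bonded to none of the atoms of the azide chain. The chain itself is drawn with two double bonds, a formal positive charge on N2 and a formal negative charge on N8.

Now take the other side of the arrow: `FC(F)(F)c1ccc(-c2cc[n:7]3[n:8][n:2][n:5][c:4]3c2)cc1`. What has become of the chain? Its end atom N8 is now bonded to N7. Read along the row from N8 through N2, N5 and C4 to N7, and you see that a bond between the two ends of that row closes a ring. The product therefore carries a five-membered ring of four nitrogens and one carbon, fused to the six-membered ring of the starting pyridine. Does anything leave? Nothing does: both sides hold the same atoms, and this is a ring closure within one molecule. Which bonds change? The one bond that forms is N7-N8, and none breaks. C4-N5, drawn as a single bond on the left, gains double-bond character. The aryl group and its trifluoromethyl group keep all their bonds. How high is the barrier to this closure?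

Each number in a solvent rests on single points at the gas-phase geometries, in electronic energy at B3LYP-D3(BJ)/def2-SVP, and is set against the gas phase; the barrier is counted from the minimum at the reactant end of the path; up to 0.5 kcal/mol counts as about the same. For the closure of N7-N8, the calculation gives a barrier of 20.8 kcal/mol in the gas phase. With the conductor-like model, acetonitrile lowers the barrier by 1.5 kcal/mol; toluene lowers it by 0.8 kcal/mol. With SMD, acetonitrile lowers the barrier by 2.4 kcal/mol; toluene lowers it by 1.5 kcal/mol. For acetonitrile SMD leaves the barrier 0.9 kcal/mol below the conductor-like model's, the larger of the two gaps between the models. Charges are IAO charges. The labelled atoms are the ring nitrogen N7, the ring carbon C4 and the azide nitrogens N5, N2 and N8, and at them N7-N8 forms, C4-N5 gains double-bond character and N2-N8 changes in bond order. Signs aside, the labelled atoms bear 0.38 e less charge at the transition state than at the reactant end of the path. Take 100 steps computed alike whose labelled atoms bear over 0.10 e less charge, signs aside, at the transition state: acetonitrile in the conductor-like model lowers the barrier in 31 of them, leaves it about the same in 35 and raises it in 34; this step is among the 31 with the lower barrier; in SMD acetonitrile lowers this step's barrier.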